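First thought the forecaster would have had on seeing `C/[N:2]=[C:7](\C)N[C:9](N)=[CH2:4]` next to `C[N:2]1[CH2:4][C:9](N)=[NH+][C-:7]1C`: this should be a ring closure driven by the lone pair on the imine nitrogen. The drawn structures say this much by themselves. N2 carries a methyl group and is doubly bonded to C7. C4 is the terminal methylene carbon, doubly bonded to C9, and C9 carries an amino group. Between C7 and C9 sits a nitrogen with one hydrogen. The bond C4-N2 forms, so a ring of five atoms closes. No bond breaks. In the product as drawn, C7 has a formal negative charge and the ring nitrogen between C7 and C9 a formal positive one.

Now the forecaster's reasoning toward its guesses. The forecaster reasoned that the electrons displaced from the carbon-carbon double bond would have to be passed on through the framework to C7. The forecaster argued that the attacked alkene should be electron-rich because of its two nitrogen substituents, so that its terminal carbon should be a poor partner for a nitrogen lone pair. It mistakenly reasoned that the lone pair on the imine nitrogen would be tied up in the delocalized unit around C7 and should be harder to use; in fact that lone pair lies in the plane of the unit, outside its π system. The forecaster thought that closing a five-membered ring by attack on a trigonal ring carbon would force a poor angle of approach. The forecaster concluded that a product with separated formal charges should be poorly stabilized without a surrounding medium, so that the step should run markedly uphill. From an uphill step it expected a transition state that would look like the product, and it expected the new bond to be largely made there yet still longer than a normal single bond. From all of these handicaps, as it saw them, it expected a high barrier.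

Next, the calculation, geometry before energy. The saddle point shows a C4-N2 distance of 1.78 Å at the transition state, and for reference the calculation gives a C4-N2 distance of 1.47 Å at the product end of the path. A note on terms: by bond order is meant the Wiberg bond order in the IAO basis, by charge the IAO charge, at B3LYP-D3(BJ)/def2-SVP. The calculation gives a C4-N2 bond order of 0.61 at the transition state, and C4-N2 has made 60% of its change in bond order. The two neighbouring bonds show a C7-N2 bond order of 1.45 and a C9-C4 bond order of 1.28. As for the course of the path, along the path the bonds change in one stage. For the charges on the two atoms that join, the calculation gives a charge of -0.35 e on N2 at the reactant end of the path and a charge of -0.42 e on C4. At the saddle point it gives a charge of -0.23 e on N2 at the transition state and a charge of -0.17 e on C4. The saddle point has a single imaginary frequency of 515i cm-1.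

Now the energies, with the convention noted once: unless something else is named, an energy here is an electronic energy at ωB97M-V/def2-TZVP on geometries from B3LYP-D3(BJ)/def2-SVP in the gas phase, and a barrier is counted from the minimum at the reactant end of the path. The calculation gives a reaction energy of 37.7 kcal/mol in electronic energy between the minima at the two ends of the path at ωB97M-V/def2-TZVP//B3LYP-D3(BJ)/def2-SVP in the gas phase. For the climb it gives a 49.5 kcal/mol barrier in electronic energy above the minimum at the reactant end of the path at ωB97M-V/def2-TZVP//B3LYP-D3(BJ)/def2-SVP in the gas phase.

The verdicts, item by item. On the new bond's length: the blind forecast of 1.85 Å for C4-N2 at the transition state came out 0.07 Å too long, which counts as a hit. On the position of the transition state: the blind forecast that the transition state would be late holds: this is a late transition state. On the barrier: the blind forecast of 40.0 kcal/mol for the barrier in electronic energy above the minimum at the reactant end of the path at ωB97M-V/def2-TZVP//B3LYP-D3(BJ)/def2-SVP in the gas phase came out 9.5 kcal/mol too low.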